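`[H]/N=[C:2]1\O[CH:8]=[C:3](C)\[C:9]1=N\[H]`

Student: What has to happen in this step, and how does its barrier come out at each level of theory that was tried?

Tutor: Start with the bonds. C2-C8 forms and C2-C9 breaks. You can read both off the labelled reaction, `[H]/N=[C:2]1\O[CH:8]=[C:3](C)\[C:9]1=N\[H]>>[H]/N=[C:2]1\O[CH:8]1[C:3](C)=[C:9]=N`. The reactant `[H]/N=[C:2]1\O[CH:8]=[C:3](C)\[C:9]1=N\[H]` is a five-membered ring: C2 carries an imine nitrogen and is joined to the ring oxygen, the oxygen is joined to C8, C8 is doubly bonded to C3, C3 bears the methyl group, and C9, with its own imine nitrogen, links C3 to C2. When C2 lets go of C9 and takes hold of C8, the atoms C2, oxygen and C8 are left as a three-membered ring, and the rest hangs from C8 as a side chain. You see this in the product `[H]/N=[C:2]1\O[CH:8]1[C:3](C)=[C:9]=N`. Inside that chain the drawing changes too. C3-C8 drops to a single bond. C9-C3 rises to a double bond, so C9 ends up doubly bonded on both sides, to C3 and to its nitrogen.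

At the saddle point the reacting atoms C2, C8, C3 and C9 form a ring of four atoms. The saddle point and the minima on both sides of it were optimised at B3LYP-D3(BJ)/def2-SVP; each further level is a single point on those structures.

Now the open questions. How high is the barrier at the level that gave the structures? What do the two other levels give for it? And what does the product cost against the reactant?

Before any energy, the convention: what follows is electronic energy at B3LYP-D3(BJ)/def2-SVP in the gas phase wherever nothing else is named, with each barrier counted from the minimum at the reactant end of the path.

For the barrier, keeping the structures of the saddle point and of the minima on both sides as B3LYP-D3(BJ)/def2-SVP gave them, the barrier in electronic energy above the minimum at the reactant end of the path in the gas phase is 93.8 kcal/mol at B3LYP-D3(BJ)/def2-SVP, 92.0 kcal/mol at M06-2X/def2-TZVP and 93.0 kcal/mol at ωB97M-V/def2-TZVP.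

Take the other levels one at a time against the starting level. As for the shift, going from B3LYP-D3(BJ)/def2-SVP to M06-2X/def2-TZVP//B3LYP-D3(BJ)/def2-SVP, in electronic energy in the gas phase, lowers the barrier, counted from the minimum at the reactant end of the path, by 1.9 kcal/mol. Then the third level: going from B3LYP-D3(BJ)/def2-SVP to ωB97M-V/def2-TZVP//B3LYP-D3(BJ)/def2-SVP, in electronic energy in the gas phase, moves the barrier, counted from the minimum at the reactant end of the path, by 0.8 kcal/mol, which counts as about the same.

That leaves the two ends of the path. The optimised minima yield a reaction energy in electronic energy between the minima at the two ends of the path at B3LYP-D3(BJ)/def2-SVP in the gas phase that comes to 47.3 kcal/mol. The single points on them provide a reaction energy in electronic energy between the minima at the two ends of the path at M06-2X/def2-TZVP//B3LYP-D3(BJ)/def2-SVP in the gas phase that comes to 43.5 kcal/mol. Beside it stands a reaction energy in electronic energy between the minima at the two ends of the path at ωB97M-V/def2-TZVP//B3LYP-D3(BJ)/def2-SVP in the gas phase that comes to 44.5 kcal/mol.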